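`N[c:9]1[cH:7][c:1](N)[nH][cH:4]1`

Start with the groups: you have an amino group on C1 and another on C9, and here is the reaction as drawn: `N[c:9]1[cH:7][c:1](N)[nH][cH:4]1>>N[C:9]1=[CH:7][C@:1]2(N)N[C@H:4]12`. What changes in this step is this: a carbon-carbon bond forms, an aromatic carbon-carbon bond becomes a double bond, two aromatic carbon-carbon bonds become single bonds and two aromatic carbon-nitrogen bonds become single bonds; the class of this step holds steps that start from one molecule, taken from two public data sets and computed anew, that share one pattern of such changes with it. Of a structure only the changing bonds, and which of them have an atom in common, decide on membership; 9 non-hydrogen atoms is the largest member's size. What is the starting molecule? It is a pyrrole, a five-membered aromatic ring of four carbons and one nitrogen, and that nitrogen carries a hydrogen. Walk round it and you meet C1, C7, C9, C4 and the ring nitrogen. C1 and C4 are the two carbons bonded to that nitrogen; C4 carries a hydrogen. C7, between the two carbons with amino groups, carries a hydrogen too. Which bond is new? C1-C4 forms, across the ring. In the same step C1-C7 drops to a single bond, C9-C4 drops to a single bond, and C7-C9 rises to a double bond. What do you get? A bicycle: the new bond is shared by a three-membered ring of C1, C4 and the nitrogen and a four-membered ring of C1, C7, C9 and C4. C1 now bears four non-hydrogen neighbours, and C4 is bonded to three ring atoms and its hydrogen. In this class one molecule passes through the saddle point; its barriers here are measured from the minimum at the reactant end of the path, at B3LYP-D3(BJ)/def2-SVP, gas phase, on that level's own geometries and harmonic frequencies. The energy that vibrations keep at absolute zero, the zero-point energy, differs between starting point and saddle point: that difference is added to the electronic barrier. With zero-point energy the barrier of this step reads 81.5 kcal/mol, in electronic energy 83.8 kcal/mol: they differ by the correction, -2.3 kcal/mol. In the 58 steps counted for this class the median correction is -2.4 kcal/mol, four in five from -2.9 kcal/mol to -1.6 kcal/mol; this step's correction lies inside that range. On a further step of the class take 2.4 kcal/mol off the electronic barrier and keep a margin of 0.8 kcal/mol: that held in at least four of five counted steps. What the median correction gives here, 81.4 kcal/mol, misses the computed 81.5 kcal/mol by 0.1 kcal/mol: inside the margin.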